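`CC[c:1]1[n:6][n:8][cH:7][n:11][n:4]1.CO[C:2]#[CH:5]`

Look at what sits on the reacting atoms. The six-membered ring holds four nitrogens and two carbons. C1 carries an ethyl group and stands between N4 and N6, while C7 carries only a hydrogen and stands between N8 and N11. On the alkyne, C2 carries a methoxy group and C5 a hydrogen. Here is the step as drawn: `CC[c:1]1[n:6][n:8][cH:7][n:11][n:4]1.CO[C:2]#[CH:5]>>CC[C@:1]12[N:6]=[N:8][C@H:7]([N:11]=[N:4]1)[C:2](OC)=[CH:5]2`. As drawn, from left to right, this step is a Diels-Alder reaction of an azine with an alkyne. Two bonds form, C1-C5 and C7-C2, and C5-C2 is drawn as a double bond in the product.

How high should the barrier be? The forecaster reasoned that the ring would react readily with an alkyne that carries a methoxy group. It judged that an alkyne would be somewhat less reactive than an electron-rich alkene, and that the ethyl group would slightly slow the ring. What about the reaction energy? The forecaster reasoned that exchanging pi bonds for two strong sigma bonds would clearly release energy. It thought that the ring would give up only a small stabilisation, and that the product would gain a double bond conjugated with the oxygen.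

Now to the calculation. The setting, unless another is named: electronic energy, ωB97M-V/def2-TZVP//B3LYP-D3(BJ)/def2-SVP, the gas phase, with a barrier measured from the separated molecules. The calculation gives a barrier of 16.3 kcal/mol in electronic energy above the separated molecules at ωB97M-V/def2-TZVP//B3LYP-D3(BJ)/def2-SVP in the gas phase. On the height of the climb, the blind forecast of 17.0 kcal/mol for the barrier in electronic energy above the separated molecules at ωB97M-V/def2-TZVP//B3LYP-D3(BJ)/def2-SVP in the gas phase came out 0.7 kcal/mol too high, which counts as a hit.

Take the next kind of energy in line, and you read a barrier of 17.3 kcal/mol in electronic energy with zero-point energy above the separated molecules at ωB97M-V/def2-TZVP//B3LYP-D3(BJ)/def2-SVP in the gas phase. Enthalpy comes next, with a barrier of 16.6 kcal/mol in enthalpy above the separated molecules at ωB97M-V/def2-TZVP//B3LYP-D3(BJ)/def2-SVP in the gas phase. Now free energy: you get a barrier of 31.0 kcal/mol in free energy (harmonic, 1 atm) above the separated molecules at ωB97M-V/def2-TZVP//B3LYP-D3(BJ)/def2-SVP in the gas phase. And the treatment of the low modes? Here you find a barrier of 30.9 kcal/mol in free energy (low modes after Grimme, 1 atm) above the separated molecules at ωB97M-V/def2-TZVP//B3LYP-D3(BJ)/def2-SVP in the gas phase. The standard state of a free energy for dissolved molecules is the reference concentration at which each species is taken. At the molar reference, the harmonic treatment gives a barrier of 29.1 kcal/mol in free energy (harmonic, 1 M) above the separated molecules at ωB97M-V/def2-TZVP//B3LYP-D3(BJ)/def2-SVP in the gas phase. The low-mode treatment at that reference gives a barrier of 29.0 kcal/mol in free energy (low modes after Grimme, 1 M) above the separated molecules at ωB97M-V/def2-TZVP//B3LYP-D3(BJ)/def2-SVP in the gas phase.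

From where do you count? So far the count has started at the separated molecules. The other starting point is the complex that the two partners form. Taking that as your zero, you read a barrier of 21.6 kcal/mol in electronic energy above the complex of the two partners at ωB97M-V/def2-TZVP//B3LYP-D3(BJ)/def2-SVP in the gas phase. Your free-energy counterpart from there is a barrier of 24.0 kcal/mol in free energy (low modes after Grimme, 1 atm) above the complex of the two partners at ωB97M-V/def2-TZVP//B3LYP-D3(BJ)/def2-SVP in the gas phase.

Where does the step lead? The path has a -43.4 kcal/mol reaction energy in electronic energy between the minima at the two ends of the path at ωB97M-V/def2-TZVP//B3LYP-D3(BJ)/def2-SVP in the gas phase. It also has a -41.0 kcal/mol reaction energy in electronic energy between the minima at the two ends of the path at B3LYP-D3(BJ)/def2-SVP in the gas phase. The step shows a -48.7 kcal/mol reaction energy in electronic energy between the separate, relaxed molecules of the two sides at ωB97M-V/def2-TZVP//B3LYP-D3(BJ)/def2-SVP in the gas phase. The blind forecast of -38.0 kcal/mol for the reaction energy in electronic energy between the separate, relaxed molecules of the two sides at ωB97M-V/def2-TZVP//B3LYP-D3(BJ)/def2-SVP in the gas phase came out 10.7 kcal/mol too high.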